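Problem: for the fragmentation `[H]/N=[C:8](/N)[CH:1](C)/[N:5]=[CH:4]/C>>C[C-:4]=[N+:5]=[CH:1]C.[H]/N=[CH:8]/N`, how high is the barrier above the reactant, and which of C8-H4 and C4-H4 is further along at the transition state? Give the answer in the following convention. The saddle point and the energies are the RGD1 data set's: electronic energies at B3LYP-D3/TZVP in the gas phase, each side as the set optimised it, each molecule on its own. The set assigned the saddle point to this reaction with a trained classifier and reports no path followed from it at a DFT level. Bond orders (Wiberg, IAO basis) and IAO charges are ours, at B3LYP-D3(BJ)/def2-SVP on the set's geometries.

Solution. Read the structures before anything else. In the reactant `[H]/N=[C:8](/N)[CH:1](C)/[N:5]=[CH:4]/C`, C1 carries a methyl group, the amidine carbon C8 and the imine nitrogen N5. N5 is double-bonded to C4, and C4 holds a methyl group and H4. On the product side there are two molecules. One is `[H]/N=[CH:8]/N`, where C8 now holds the former H4. The other is `C[C-:4]=[N+:5]=[CH:1]C`, drawn with a formal negative charge on C4, a formal positive charge on N5, and double bonds from N5 to both carbons.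

From that the bookkeeping: C8-H4 forms, C4-H4 breaks, C1-C8 breaks. The bond C1-N5, single in the reactant, rises to a double bond in the product. The atoms involved are C1, N5, C4, H4 and C8, and at the transition state they form a ring of five atoms.

Where does H4 sit between its two carbons at the saddle point? In the optimised structure, C4-H4 at the transition state, 1.52 Å, is longer than C8-H4, 1.29 Å. Distances are one thing; what do the shares of bond-order change say for the hydrogen's two bonds? On these: C8-H4 has made 62% of its change in bond order at the transition state, and C4-H4 has made 60% of its change in bond order. The verdict asked for is that at the transition state, C8-H4 and C4-H4 are about equally far along.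

How much of the carbon-carbon bond remains in the same picture? The calculation finds a bond order of 0.36 for C1-C8 at the transition state, with C1-C8 at 2.20 Å. What has happened to the bond between C1 and N5 there? It shows a bond order of 1.31 for C1-N5.

Where does the saddle point stand overall? Computed answer: the saddle point is late.

Now the energies. How high is the climb? It comes out as a barrier of 72.4 kcal/mol above the reactant. What does the charge-separated product plus the small amidine cost? The two sides differ by a reaction energy of 51.6 kcal/mol. For the way back, the calculation has a reverse barrier of 20.8 kcal/mol above the separate products.

Answer: a barrier of 72.4 kcal/mol above the reactant at B3LYP-D3/TZVP; C8-H4 and C4-H4 equally far along at the transition state.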